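Question: for the ring closure of `[CH2:4]=[C:8](C)/[C:9](C)=[N:7]/O` to `CC1=C(C)N(O)C1`, how high is the barrier at each level applied to it, and how does the number move against the level of the geometry?

The bonds change within a ring of four atoms at the saddle point, made up of C4, C8, C9 and N7. In the labelled reactant `C[C:8](=[CH2:4])/[C:9](C)=[N:7]/O` these atoms stand as an open chain. C4 is a terminal methylene carbon joined by a double bond to C8, C8 is joined by a single bond to C9, and C9 is joined by a double bond to N7, which carries the hydroxyl group. C8 and C9 each carry a methyl group. In the product `C[C:8]1=[C:9](C)[N:7](O)[CH2:4]1` the chain ends are linked. C4-N7 forms. C8-C4 drops to a single bond, C9-C8 rises to a double bond, and C9-N7 drops to a single bond. The drawn product is a four-membered ring with nitrogen in it.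

How high does the saddle point lie above the open chain? As a convention for what comes next, energies are given in electronic energy at B3LYP-D3(BJ)/def2-SVP in the gas phase, unless something else is named, and a barrier is counted from the minimum at the reactant end of the path. At the geometry's own level the closure has a barrier of 40.1 kcal/mol in electronic energy above the minimum at the reactant end of the path at B3LYP-D3(BJ)/def2-SVP in the gas phase. Where does the closed product lie against the open reactant? The same treatment gives a reaction energy in electronic energy between the minima at the two ends of the path at B3LYP-D3(BJ)/def2-SVP in the gas phase that comes to 20.2 kcal/mol.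

The other levels are single points on the geometries of the saddle point and of the minima on both sides. What does each give for the barrier? Computed in this way, on the geometries optimised at B3LYP-D3(BJ)/def2-SVP, the saddle point's and those of the minima on both sides, the barrier in electronic energy above the minimum at the reactant end of the path in the gas phase comes to 40.1 kcal/mol at B3LYP-D3(BJ)/def2-SVP, 39.5 kcal/mol at B3LYP/def2-SVP, 43.1 kcal/mol at M06-2X/def2-TZVP and 41.8 kcal/mol at ωB97M-V/def2-TZVP.

How does each number stand against the starting value? Taking the closest relative by name, in electronic energy in the gas phase, the change from B3LYP-D3(BJ)/def2-SVP to B3LYP/def2-SVP//B3LYP-D3(BJ)/def2-SVP moves the barrier, counted from the minimum at the reactant end of the path, by 0.6 kcal/mol, which counts as about the same. For the next level, in electronic energy in the gas phase, the change from B3LYP-D3(BJ)/def2-SVP to M06-2X/def2-TZVP//B3LYP-D3(BJ)/def2-SVP raises the barrier, counted from the minimum at the reactant end of the path, by 3.0 kcal/mol. For the remaining one, in electronic energy in the gas phase, the change from B3LYP-D3(BJ)/def2-SVP to ωB97M-V/def2-TZVP//B3LYP-D3(BJ)/def2-SVP raises the barrier, counted from the minimum at the reactant end of the path, by 1.7 kcal/mol.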